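Start with the ring: at the saddle point of `C[C:3](C)([NH2:1])[CH:6](O)C[CH:8]=[CH2:4]>>C[C:3](C)=[NH:1].O[CH:6]1C[CH:8]1[CH3:4]` the reacting atoms form a ring of six atoms, running N1, H1, C4, C8, C6, C3 and back to N1.

Now the left side, as drawn. C3 carries two methyl groups and the amino nitrogen N1, and H1 is bonded to N1. C6, the neighbour of C3, carries the hydroxyl group. A methylene links C6 to C8, and C8 shares a double bond with the terminal carbon C4.

The right side holds two separate molecules. One has C3 doubly bonded to N1. The other is a three-membered carbon ring made of C6, the methylene and C8, with the hydroxyl group still on C6 and a methyl group on C8, whose carbon is C4.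

Reading across the arrow: C4-H1 forms and C6-C8 forms, while H1-N1 breaks and C6-C3 breaks. C3-N1 rises to a double bond, and C8-C4 drops to a single bond. That makes two bonds formed and two broken in the same step.

The saddle point and the minima on both sides of it were optimised at B3LYP-D3(BJ)/def2-SVP. Every other level below is a single point on those geometries.

Open questions for these notes: how high is the saddle point above the reactant end, what does the whole step cost, and how far apart do those numbers come out from level to level?

Convention to remember: the level is B3LYP-D3(BJ)/def2-SVP in the gas phase and the energies are given in electronic energy, unless something else is named; a barrier is counted from the minimum at the reactant end of the path.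

Baseline for the step: the calculation gives a barrier of 82.5 kcal/mol in electronic energy above the minimum at the reactant end of the path at B3LYP-D3(BJ)/def2-SVP in the gas phase. Across the whole step there is an 11.6 kcal/mol reaction energy in electronic energy between the minima at the two ends of the path at B3LYP-D3(BJ)/def2-SVP in the gas phase.

Now the single points, starting with the entry that keeps the basis set. The saddle point comes out with a barrier of 83.9 kcal/mol in electronic energy above the minimum at the reactant end of the path at B3LYP/def2-SVP//B3LYP-D3(BJ)/def2-SVP in the gas phase. For the two ends of the step, this single point has a 6.1 kcal/mol reaction energy in electronic energy between the minima at the two ends of the path at B3LYP/def2-SVP//B3LYP-D3(BJ)/def2-SVP in the gas phase. Worth writing down as a shift: in electronic energy in the gas phase, the change from B3LYP-D3(BJ)/def2-SVP to B3LYP/def2-SVP//B3LYP-D3(BJ)/def2-SVP raises the barrier, counted from the minimum at the reactant end of the path, by 1.4 kcal/mol.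

Two entries remain. Next in line, the step has a barrier of 90.3 kcal/mol in electronic energy above the minimum at the reactant end of the path at M06-2X/def2-TZVP//B3LYP-D3(BJ)/def2-SVP in the gas phase. Its two ends are separated by a 13.3 kcal/mol reaction energy in electronic energy between the minima at the two ends of the path at M06-2X/def2-TZVP//B3LYP-D3(BJ)/def2-SVP in the gas phase. The shift for this entry: in electronic energy in the gas phase, the change from B3LYP-D3(BJ)/def2-SVP to M06-2X/def2-TZVP//B3LYP-D3(BJ)/def2-SVP raises the barrier, counted from the minimum at the reactant end of the path, by 7.7 kcal/mol.

Last entry in the notes, same geometries again. The saddle point now carries a barrier of 91.4 kcal/mol in electronic energy above the minimum at the reactant end of the path at ωB97M-V/def2-TZVP//B3LYP-D3(BJ)/def2-SVP in the gas phase. For the ends of the step, the entry is a 14.1 kcal/mol reaction energy in electronic energy between the minima at the two ends of the path at ωB97M-V/def2-TZVP//B3LYP-D3(BJ)/def2-SVP in the gas phase. And the shift against the baseline: in electronic energy in the gas phase, the change from B3LYP-D3(BJ)/def2-SVP to ωB97M-V/def2-TZVP//B3LYP-D3(BJ)/def2-SVP raises the barrier, counted from the minimum at the reactant end of the path, by 8.9 kcal/mol.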